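Question: which bonds change in the step below, and how does its barrier stand among the steps of its class? Around the reacting atoms of `COC(=O)OC/[C:2]([CH2:9]OC(=O)OC)=[O+:1]/[O-:8]>>COC(=O)OC/[C:2](=[CH:9]\OC(=O)OC)[O:1][OH:8]`, a methyl carbonate group sits on C9 through one of its oxygens, and C2, the neighbour of C9, carries a second methylene group that bears another methyl carbonate group through an oxygen. The step drawn here, read from left to right, is a 1,4-shift of a hydrogen from the syn alkyl group of a carbonyl oxide to its end oxygen.

The reactant is a carbonyl oxide. C2 is double-bonded to O1, O1 carries the formal positive charge, and O8, bonded to O1 alone, carries the formal negative charge. C2 has three neighbours: O1, C9 and the second methylene carbon. C9 has four: C2, the carbonate oxygen and two hydrogens, one of which is H9. The atoms C9, C2, O1 and O8 make up an open chain in the reactant, with H9 on the carbon at one end and the negatively charged oxygen at the other end.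

In the step, H9-C9 breaks and H9-O8 forms. C9-C2 rises to a double bond, and C2-O1 drops to a single bond. The product is a neutral molecule with a new carbon-carbon double bond and a hydroperoxide group: C2 bears O1, O8 now bears the former H9, and C9 keeps one hydrogen and the carbonate oxygen.

The two barriers are taken from the reactant at its lowest located minimum; one level serves throughout, B3LYP-D3(BJ)/def2-SVP, for geometries and harmonic frequencies too; free energies are for an ideal gas at 1 atm, 298.15 K; in this class one molecule passes through the saddle point. Zero-point energy, thermal enthalpy and entropy all change on the way up; the first two changes, and minus the temperature times the third, make the electronic barrier a free energy of activation. This step's barrier is 16.7 kcal/mol in electronic energy and 14.3 kcal/mol in free energy: a correction of -2.4 kcal/mol. -2.5 kcal/mol is the median correction over 52 of the class's steps, and -3.5 kcal/mol to -2.1 kcal/mol holds four in five of them; the step told here lies inside that range. A margin of 1.0 kcal/mol around the electronic barrier less 2.5 kcal/mol took in at least four in five of these steps: keep it for a further step. Here: 14.2 kcal/mol with the median correction, 14.3 kcal/mol by the calculation: 0.1 kcal/mol apart, inside the margin.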